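In `C[Se@:4]([CH2:9][C:1](C1OCCO1)=[CH2:8])=[O:5]>>C[Se:4][O:5][CH2:8][C:1](C1OCCO1)=[CH2:9]` the bonds to be made and broken are C8-O5, which forms, and C9-Se4, which breaks. As drawn, from left to right, this step is a [2,3]-sigmatropic rearrangement of an allylic sulfoxide or selenoxide (the Mislow-Evans type). Reading the drawing, Se4 carries a methyl group, O5 and C9 in the reactant, and C1 carries a five-membered ring with two oxygen atoms, which stays untouched. C1 also holds the two carbon ends of the allyl unit, C8 and C9. The oxygen stays on selenium and bonds to the far end of that unit, C8. C1-C9 rises to a double bond, C8-C1 drops to a single bond and Se4-O5 drops to a single bond. At the transition state the reacting atoms form a ring of five atoms. One saddle point connects the two structures, yet its height can be quoted in several ways. How high does it stand above the reactant? What number does each kind of energy give? And how far does the number move when the same geometries are evaluated by other methods? The level is ωB97M-V/def2-TZVP//B3LYP-D3(BJ)/def2-SVP in the gas phase, the energies are given in electronic energy and a barrier is counted from the reactant at its lowest located minimum, unless something else is named. On that convention the saddle point stands at a 21.0 kcal/mol barrier in electronic energy above the reactant at its lowest located minimum at ωB97M-V/def2-TZVP//B3LYP-D3(BJ)/def2-SVP in the gas phase. Zero-point energy enters next, and the calculation places the saddle point at a 20.3 kcal/mol barrier in electronic energy with zero-point energy above the reactant at its lowest located minimum at ωB97M-V/def2-TZVP//B3LYP-D3(BJ)/def2-SVP in the gas phase. The enthalpy of activation is the enthalpy difference between the saddle point and the reactant, which takes in the zero-point energy and the thermal energy of both structures. For this quantity the calculation arrives at a 20.1 kcal/mol barrier in enthalpy above the reactant at its lowest located minimum at ωB97M-V/def2-TZVP//B3LYP-D3(BJ)/def2-SVP in the gas phase. Passing to free energy, the saddle point comes with a 20.1 kcal/mol barrier in free energy (harmonic, 1 atm) above the reactant at its lowest located minimum at ωB97M-V/def2-TZVP//B3LYP-D3(BJ)/def2-SVP in the gas phase. The other treatment of the low modes yields a 20.5 kcal/mol barrier in free energy (low modes after Grimme, 1 atm) above the reactant at its lowest located minimum at ωB97M-V/def2-TZVP//B3LYP-D3(BJ)/def2-SVP in the gas phase. The standard state is the remaining choice, and the harmonic treatment then comes to a 20.1 kcal/mol barrier in free energy (harmonic, 1 M) above the reactant at its lowest located minimum at ωB97M-V/def2-TZVP//B3LYP-D3(BJ)/def2-SVP in the gas phase. With the low modes handled after Grimme, the same standard state yields a 20.5 kcal/mol barrier in free energy (low modes after Grimme, 1 M) above the reactant at its lowest located minimum at ωB97M-V/def2-TZVP//B3LYP-D3(BJ)/def2-SVP in the gas phase. The method is the next thing to vary, with the structures held as they are. With the saddle point and the minima on both sides kept as optimised at B3LYP-D3(BJ)/def2-SVP, the barrier in electronic energy above the reactant at its lowest located minimum in the gas phase comes to 13.3 kcal/mol at B3LYP-D3(BJ)/def2-SVP, 15.6 kcal/mol at B3LYP-D3(BJ)/def2-TZVP, 18.0 kcal/mol at M06-2X/6-31G(d), 15.9 kcal/mol at PBE0-D3(BJ)/def2-SVP and 21.0 kcal/mol at ωB97M-V/def2-TZVP. Each can be set against the method that produced the geometries. To begin with, from B3LYP-D3(BJ)/def2-SVP to B3LYP-D3(BJ)/def2-TZVP//B3LYP-D3(BJ)/def2-SVP the barrier, counted from the reactant at its lowest located minimum, rises by 2.3 kcal/mol; both barriers are in electronic energy in the gas phase. Next, from B3LYP-D3(BJ)/def2-SVP to PBE0-D3(BJ)/def2-SVP//B3LYP-D3(BJ)/def2-SVP the barrier, counted from the reactant at its lowest located minimum, rises by 2.6 kcal/mol; both barriers are in electronic energy in the gas phase. Finally, from B3LYP-D3(BJ)/def2-SVP to M06-2X/6-31G(d)//B3LYP-D3(BJ)/def2-SVP the barrier, counted from the reactant at its lowest located minimum, rises by 4.7 kcal/mol; both barriers are in electronic energy in the gas phase. The path ends in the selenium-oxygen product `C=C(CO[Se]C)C1OCCO1`. The geometry method yields a reaction energy that comes to -15.7 kcal/mol in electronic energy between the minima at the two ends of the path at B3LYP-D3(BJ)/def2-SVP in the gas phase. The step closes with a reaction energy that comes to -12.5 kcal/mol in electronic energy between the minima at the two ends of the path at ωB97M-V/def2-TZVP//B3LYP-D3(BJ)/def2-SVP in the gas phase.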